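`N#C[C:8]1=[CH:4]CCC1=O.C[C:3](=[O:2])[O:7][OH:1]`

On the drawing, C8 carries a cyano group and the ketone carbonyl carbon, and C4 carries one hydrogen and a methylene group of the ring: `N#C[C:8]1=[CH:4]CCC1=O.C[C:3](=[O:2])[O:7][OH:1]>>N#C[C@:8]12C(=O)CC[C@H:4]1[O:1]2.C[C:3]([OH:2])=[O:7]`. As drawn, from left to right, this step is an epoxidation of an alkene by a peracid (the Prilezhaev reaction).

The ring compound `N#C[C:8]1=[CH:4]CCC1=O` is a cyclopentenone. Its ketone carbon, its two methylene groups and its two alkene carbons make up one five-membered ring, and the double bond stands directly beside the ketone carbonyl. C8 has no hydrogen on it, and both the cyano group and the ketone carbon are attached there; C4 has neither of these groups. The other reactant, `C[C:3](=[O:2])[O:7][OH:1]`, is peracetic acid. C3 bears a methyl group, a double bond to O2 and a single bond to O7. O7 is joined to O1 by the peroxide link, and O1 carries H1.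

O1 is the atom that ends up on the ring. C8-O1 forms and C4-O1 forms, while C8-C4 drops to a single bond. O1 gives up both of its old bonds: O1-O7 breaks and O1-H1 breaks. H1 ends up on the carbonyl oxygen of the peracid, where H1-O2 forms. At C3, C3-O2 drops to a single bond and O7-C3 rises to a double bond.

New in `N#C[C@@:8]12[O:1][C@@H:4]1CCC2=O` is a three-membered ring of C8, C4 and O1, fused to the five-membered ring along the C8-C4 bond. C8 now bears O1 beside the cyano group and the ketone carbon, C4 bears O1 beside its hydrogen, and both carbons are stereocentres. The other product, `CC(=O)O`, is acetic acid.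

Geometries from B3LYP-D3(BJ)/def2-SVP; on them electronic energies in the gas phase, barriers from the separated molecules. At M06-2X/def2-TZVP this step's barrier is 32.0 kcal/mol, at ωB97M-V/def2-TZVP 29.0 kcal/mol: a move by -3.0 kcal/mol. That move has a median of -3.9 kcal/mol in its class (176 steps computed alike) and runs from -4.4 kcal/mol to -3.1 kcal/mol in eight of ten: this step lies over the upper end of that span. The barrier at M06-2X/def2-TZVP with the class's median added came within 0.8 kcal/mol of the barrier at ωB97M-V/def2-TZVP in eight of ten or more of these steps: allow for as much on a next step of the class. For this step the sum is 28.1 kcal/mol and the barrier at ωB97M-V/def2-TZVP 29.0 kcal/mol: 0.9 kcal/mol apart, outside the allowance; taken as it is, the barrier at M06-2X/def2-TZVP misses that at ωB97M-V/def2-TZVP by 3.0 kcal/mol; this step is one of the 176 steps counted.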